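Which bonds change in the step `C/[N:5]=[C:6](C)/[C:3](N)=[CH:2]\C>>C[N:5]1[C:6](C)=[C:3](N)[CH:2]1C`, how far is its barrier corrected, and what margin belongs on a further step of its class?

The bonds change in a ring of four reacting atoms at the saddle point: C2, C3, C6 and N5. The steps of one class all share one pattern of changing bonds between the same elements; in this step a carbon-nitrogen bond forms, a carbon-carbon single bond becomes a double bond, a carbon-carbon double bond becomes a single bond and a carbon-nitrogen double bond becomes a single bond; the members are steps that start from one molecule, taken from a public data set and computed anew. The class takes in which changing bonds share an atom and leaves out all else in a structure; in size the members go up to 9 non-hydrogen atoms.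

The reactant is an open-chain molecule with two double bonds joined through a single bond: C6-N5 joins carbon and nitrogen, C3-C2 joins two carbons, and C3-C6 is the single bond that links them. N5 bears a methyl group, C6 a methyl group, C3 an amino group, and C2 a methyl group and a hydrogen. The two ends of the chain meet: C2-N5 forms as a new single bond and closes a ring. In the same step C3-C2 drops to a single bond, C3-C6 rises to a double bond, and C6-N5 drops to a single bond. The product is a cyclic amine. Its nitrogen N5 now bears three carbons, C2, C6 and the methyl carbon; C2 is a saturated carbon bearing N5, C3, a methyl group and a hydrogen; and the new double bond in the ring carries the amino group on C3 and a methyl group on C6.

Measured from the minimum at the reactant end of the path, the two barriers share one level, B3LYP-D3(BJ)/def2-SVP in the gas phase, which also gave geometries and harmonic frequencies; in this class one molecule passes through the saddle point. At absolute zero the vibrations still hold energy, the zero-point energy; its change up to the saddle point corrects the electronic barrier. This step's barrier goes from 45.7 kcal/mol in electronic energy to 44.4 kcal/mol with zero-point energy: by -1.3 kcal/mol. 212 steps counted for the class: a median correction of -1.3 kcal/mol, four in five between -2.0 kcal/mol and -0.8 kcal/mol; this step's correction lies inside that range. With only the electronic barrier of a further step in hand: take off 1.3 kcal/mol, keep 0.7 kcal/mol as margin; at least four of five counted steps lay inside. Here: 44.4 kcal/mol with the median correction, 44.4 kcal/mol by the calculation: 0.0 kcal/mol apart, inside the margin.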